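As drawn in `CC[C+]([CH:4]=[CH2:9])[C:2](F)=[CH2:5]>>CCC1=[C:2](F)[CH2:5][CH2:9][CH+:4]1`, a fluorine atom sits on C2, an ethyl group sits on the unlabelled cationic carbon between C2 and C4, and C4, C5 and C9 carry hydrogen alone. The step drawn here, read from left to right, is a 4 pi electrocyclic ring closure of a pentadienyl cation. The reactant `[CH2:9]=[CH:4][C+](CC)[C:2](=[CH2:5])F` is a cation whose formal charge stands on the carbon that bears the ethyl group. That carbon also holds two unsaturated arms: a vinyl group made of C4 and C9, and a second vinyl group made of C2 and C5, which has the fluorine on its inner carbon C2. Read along the chain, the five carbons run C9, C4, the charged carbon, C2, C5, with double bonds drawn at C9-C4 and C2-C5. C9 and C5 are the two methylene ends of that chain, each with two hydrogens, and C4 has one hydrogen. Neither end carries a substituent. The fluorine stands one atom in from the end C5, whereas C4, the matching position on the other side, has a hydrogen. The ethyl group stands at the middle of the chain, two bonds from each end.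

Closing the chain means joining its ends. C9-C5 forms, so a ring closes. C9-C4 drops to a single bond, and C2-C5 drops to a single bond. The product `CCC1=[C:2](F)[CH2:5][CH2:9][CH+:4]1` is a cyclic cation with five carbons in its ring, in the sequence C2, C5, C9, C4 and the ethyl-bearing carbon, which is bonded back to C2. C5 and C9 are now adjacent methylene groups. A double bond is drawn between C2 and the ethyl-bearing carbon, so the fluorine and the ethyl group sit on the two ends of that ring double bond. The formal charge is now drawn on C4, which keeps its one hydrogen and lies next to the ethyl-bearing carbon and to C9. Reactant and product are isomers: each holds seven carbons, ten hydrogens and one fluorine, and each carries one positive charge. The ethyl group stays outside the ring, and the fluorine stays on C2.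

Energies are electronic, at B3LYP-D3(BJ)/def2-SVP in the gas phase, counted from the minimum at the reactant end of the path; how far a bond has come means the share made of its change in Wiberg bond order between the path's two ends. This step's barrier is 7.1 kcal/mol and its reaction energy -28.8 kcal/mol. At the saddle point C9-C5 measures 2.34 Å (bond order 0.34). At the saddle point the forming bond has come 29% of its way; its class, 180 steps computed alike, has a median of 29%, with eight of ten from 21% to 43%: this step lies inside that span. These steps split at their median reaction energy, -21.1 kcal/mol: the more downhill half has its saddle points at a median of 25%, the other half at 38%: in this class the bonds have come less far at the saddle points of the more downhill steps; this step is of the more downhill half. Its class beside two others computed alike, in the order of their median reaction energies; each gives that median and the median of how far the bonds have come at the saddle points: a Diels-Alder reaction with an alkyne as the dienophile, 78 steps: -54.9 kcal/mol, 29%; this step's class, 180 steps: -21.1 kcal/mol, 29%; a loss of dinitrogen from a 2,5-disubstituted tetrazole to a nitrile imine, 256 steps: +19.1 kcal/mol, 68%. Eight of ten or more of the steps of this step's class keep within 14 points of its median; allow for as much on a next step of the class; less far the more downhill that next step is.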